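`COC(=O)[C:3]1=[C:9](C(F)(F)F)[C@H:5]2[CH:2]=[CH:10][C@@H:11]1[CH2:7][CH2:6]2`

Groups off the drawing: a methyl ester group sits on C3 and a trifluoromethyl group on C9, the two ends of one carbon-carbon double bond, and these carbons stand right next to the bridgehead carbons C11 and C5, which each lose a bond in this step: `COC(=O)[C:3]1=[C:9](C(F)(F)F)[C@H:5]2[CH:2]=[CH:10][C@@H:11]1[CH2:7][CH2:6]2>>COC(=O)[c:3]1[c:9](C(F)(F)F)[cH:5][cH:2][cH:10][cH:11]1.[CH2:7]=[CH2:6]`. As drawn, from left to right, this step is a retro-Diels-Alder loss of an alkene from a bicyclooctadiene to an arene.

The left side is one molecule, `COC(=O)[C:3]1=[C:9](C(F)(F)F)[C@H:5]2[CH:2]=[CH:10][C@@H:11]1[CH2:7][CH2:6]2`. Three two-carbon bridges run between C5 and C11: C3 and C9 with the two groups, C2 and C10 joined by the second double bond, and the saturated pair C7 and C6. C5 and C11 each bear one hydrogen, and C7 and C6 are plain methylene carbons with no substituent. The right side is two molecules: `COC(=O)c1ccccc1C(F)(F)F`, a benzene ring with the ester and trifluoromethyl groups on neighbouring carbons, and `[CH2:7]=[CH2:6]`, ethene, built from C7 and C6.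

Two bonds break, C5-C6 and C11-C7, and those are the only connections lost. No new connection appears between atoms that were apart on the left. C7-C6 rises to a double bond. The other changes lie in the six-membered ring of C3, C9, C5, C2, C10 and C11, where C5-C9, C5-C2, C3-C11 and C11-C10 gain double-bond character. C9-C3 and C10-C2, drawn double on the left, become ring bonds of the arene on the right.

The class is one in which one molecule becomes two; the two reaction energies told here are taken between the separate, relaxed molecules of the two sides, as the product side's energy less the reactant side's; energies, geometries and harmonic frequencies alike come from B3LYP-D3(BJ)/def2-SVP, gas phase. For this step the calculation gives a reaction energy of 1.2 kcal/mol in electronic energy and of -3.4 kcal/mol with zero-point energy: its correction is -4.6 kcal/mol. Zero-point energy is what vibrations hold even at absolute zero; where one molecule splits, some of its vibrations turn into translation and rotation of the two parts, which takes from the product side's zero-point energy. For the 8,144 computed steps of whatever class in which one molecule becomes two, the largest with 24 non-hydrogen atoms, around a median of -3.8 kcal/mol, four in five of the corrections lie from -5.0 kcal/mol to -2.4 kcal/mol; without a class to go by, the estimate is the electronic reaction energy less 3.8 kcal/mol, give or take 1.4 kcal/mol. Among 149 counted steps of this class the median correction is -4.4 kcal/mol; -4.9 kcal/mol to -3.6 kcal/mol holds four in five; the step told here stands inside that range. The reaction energy with zero-point energy of a further step of this class is estimated by its electronic reaction energy less 4.4 kcal/mol, the margin being 0.8 kcal/mol, as far as that range reaches from the median; what the margin covers is the correction's spread, not the error of a reaction energy. On this step the coarser rule gives -2.6 kcal/mol against -3.4 kcal/mol computed: 0.8 kcal/mol apart, inside the coarser rule's margin of 1.4 kcal/mol. The class's rule, worked likewise: 1.2 kcal/mol less 4.4 kcal/mol gives -3.2 kcal/mol, 0.2 kcal/mol from the computed -3.4 kcal/mol, inside the class's margin of 0.8 kcal/mol; here the class's rule comes nearer.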